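Start with the groups you can read straight off the drawing: `CO[B:7](OC)[CH2:4][C:1](c1ccccc1Cl)=[O:8]>>CO[B:7](OC)[O:8][C:1](c1ccccc1Cl)=[CH2:4]`. As drawn, from left to right, this step is a 1,3-shift of boron from carbon to oxygen in an alpha-boryl ketone. What sits on the boron? B7 carries two methoxy groups, each bound through its oxygen, and its third bond in the reactant runs to C4. And what is C4? It is a methylene carbon with two hydrogens, and its other neighbour is C1. C1 is the carbonyl carbon: it holds O8 by a double bond and carries an aryl ring, and that ring has a chlorine on the position next to the one attached to C1. In the reactant, O8 is bonded to C1 alone. You should also note what stays untouched: the two methoxy groups remain on boron, and the chlorine remains on its ring. Every structure here is neutral as drawn, with no formal charge on any atom, and one molecule on the left gives one molecule on the right.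

Which bonds change? Four of them, all among the atoms B7, C4, C1 and O8. B7-O8 forms. B7-C4 breaks. C4-C1 rises to a double bond, and C1-O8 drops to a single bond. What is new on the right? Boron now bears three oxygens, and O8 links it to C1, while C4 has become a methylene end of an alkene whose other carbon, C1, bears O8 and the aryl ring.

Both barriers are electronic energies in the gas phase, counted from the reactant at its lowest located minimum, on geometries from B3LYP-D3(BJ)/def2-SVP. Between B3LYP-D3(BJ)/def2-SVP and ωB97M-V/def2-TZVP this step's barrier moves by -1.2 kcal/mol: from 26.5 kcal/mol to 25.3 kcal/mol. The class's own record, 50 steps computed alike: a median move of -1.9 kcal/mol, eight of ten from -2.9 kcal/mol to -0.8 kcal/mol: this step lies inside that span. In eight of ten or more of these steps the class's median, added to the barrier at B3LYP-D3(BJ)/def2-SVP, gave the barrier at ωB97M-V/def2-TZVP to within 1.1 kcal/mol: on a next step of the class computed alike allow for that much. On this step itself 26.5 kcal/mol with the median added gives 24.6 kcal/mol, 0.7 kcal/mol from the 25.3 kcal/mol at ωB97M-V/def2-TZVP: within that allowance; taken as it is, the barrier at B3LYP-D3(BJ)/def2-SVP misses that at ωB97M-V/def2-TZVP by 1.2 kcal/mol; this step is one of the 50 steps counted.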